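`c1coc([C:12]2=[CH:8][CH2:1][CH2:9][CH:6]=[CH:13]2)c1.N#C/[CH:10]=[CH:4]/C#N`

Student: Which atoms change in this step, and what does its reaction energy come to?

Tutor: Start with what the drawing puts on and next to the reacting atoms: a furan ring on C12 of the six-membered ring, one atom along from C1 through C8, and a cyano group on each of C10 and C4. The step as drawn is `c1coc([C:12]2=[CH:8][CH2:1][CH2:9][CH:6]=[CH:13]2)c1.N#C/[CH:10]=[CH:4]/C#N>>c1coc(-[c:12]2[cH:13][cH:6][cH:9][cH:1][cH:8]2)c1.N#C[CH2:10][CH2:4]C#N`. The step drawn here, read from left to right, is a transfer of two hydrogens from a dihydroarene to an alkene, drawn as one step.

Two molecules stand on the left. One, `[CH:6]1=[CH:13][C:12](c2ccco2)=[CH:8][CH2:1][CH2:9]1`, has a six-membered carbon ring with two conjugated double bonds, C12-C8 and C6-C13. Its two saturated ring carbons are C1 and C9, neighbours in the ring and both methylene carbons: H1 is one of the two hydrogens on C1, and H9 is one of the two on C9. The other, `N#C/[CH:10]=[CH:4]/C#N`, is the trans alkene with the double bond C10-C4, and each of these two carbons carries one hydrogen. On the right stand `[cH:9]1[cH:6][cH:13][c:12](-c2ccco2)[cH:8][cH:1]1`, where the six ring carbons now form a benzene ring, and `N#C[CH2:10][CH2:4]C#N`, butanedinitrile, an open saturated chain. Two bonds are new on the product side, H1-C10 and H9-C4. Two are gone, H1-C1 and C9-H9. C10-C4 drops to a single bond, and C10 and C4 are now methylene carbons. C1-C9, C1-C8, C9-C6 and C12-C13, single on the left, gain double-bond character in the benzene ring. C12-C8 and C6-C13, double on the left, are bonds of that benzene ring on the right.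

The class is one in which two molecules become two others; both reaction energies are taken between the separate, relaxed molecules of the two sides, the reactant side's energy being taken off the product side's; energies, geometries and harmonic frequencies alike come from B3LYP-D3(BJ)/def2-SVP, gas phase. This step's reaction energy: -37.9 kcal/mol in electronic energy, -36.5 kcal/mol with zero-point energy; the correction is +1.4 kcal/mol. Zero-point energy is what vibrations hold even at absolute zero: the correction is the product side's zero-point energy less the reactant side's. Over all 2,071 computed steps in which two molecules become two others, whatever their class, none larger than 23 non-hydrogen atoms, the middle one of the corrections is +1.2 kcal/mol; four in five stay between -0.2 kcal/mol and +1.8 kcal/mol; without a class to go by, the estimate is the electronic reaction energy plus 1.2 kcal/mol, give or take 1.4 kcal/mol. A step run backwards has the opposite correction, though, so that estimate holds only for steps like those counted. Among 42 counted steps of this class the median correction is +1.2 kcal/mol; +0.8 kcal/mol to +1.4 kcal/mol holds four in five; the step told here stands at the upper end of that range. The class's rule gives a further step's reaction energy with zero-point energy as its electronic reaction energy plus 1.2 kcal/mol, give or take 0.4 kcal/mol, that range's farthest reach from its median; what the margin covers is the correction's spread, not the error of a reaction energy. Here the rule by the count of molecules yields -36.7 kcal/mol and the calculation -36.5 kcal/mol: a gap of 0.2 kcal/mol, inside that rule's margin of 1.4 kcal/mol. With the class's median instead, -37.9 kcal/mol plus 1.2 kcal/mol makes -36.7 kcal/mol, 0.2 kcal/mol away from the computed -36.5 kcal/mol, inside the class's margin of 0.4 kcal/mol; the two estimates are equally close.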